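In `CC(C)(C)/[CH:4]=[CH:5]\[O:6][CH2:9]/[CH:2]=[CH:1]/C` an ether oxygen, O6, links two alkene units. On one side O6 is bonded to C5, which is double-bonded to C4, and C4 carries a tert-butyl group. On the other side O6 is bonded to the methylene carbon C9, which is attached to C2, and C2 is double-bonded to C1, a carbon that bears a methyl group.

Which bonds must change to reach `CC(C)(C)[C@H:4]([C@@H:1](C)[CH:2]=[CH2:9])[CH:5]=[O:6]`? C4-C1 forms, and O6-C9 breaks. C5-O6 rises to a double bond, which gives the aldehyde group, and C9-C2 rises to a double bond, which gives the terminal vinyl group. C4-C5 drops to a single bond, and C2-C1 drops to a single bond. Both C4 and C1 end as stereocentres, next to each other, one with the tert-butyl group and one with the methyl group.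

What shape does the saddle point take? In the optimised structure the reacting atoms form a ring of six atoms, and this ring is a boat. The saddle point and the minima on both sides of it were optimised at B3LYP-D3(BJ)/def2-SVP in the gas phase; every other level is a single point on those geometries.

How high is the barrier, and how does the number differ from one level to another? A convention comes before any energy: barriers are counted from the reactant at its lowest located minimum; unless something else is named they are given in electronic energy, in the gas phase, at B3LYP-D3(BJ)/def2-SVP.

For the barrier itself, with the saddle point and the minima on both sides kept as optimised at B3LYP-D3(BJ)/def2-SVP, the barrier in electronic energy above the reactant at its lowest located minimum in the gas phase comes to 31.1 kcal/mol at B3LYP-D3(BJ)/def2-SVP, 37.0 kcal/mol at B3LYP/def2-SVP and 36.1 kcal/mol at ωB97X-D/6-311+G(d,p).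

What does the reaction energy come to at the same three levels? The geometry's own level yields a -12.4 kcal/mol reaction energy in electronic energy between the separate, relaxed molecules of the two sides at B3LYP-D3(BJ)/def2-SVP in the gas phase. The single points at the second level give a -6.9 kcal/mol reaction energy in electronic energy between the separate, relaxed molecules of the two sides at B3LYP/def2-SVP//B3LYP-D3(BJ)/def2-SVP in the gas phase. At the third level the result is a -15.9 kcal/mol reaction energy in electronic energy between the separate, relaxed molecules of the two sides at ωB97X-D/6-311+G(d,p)//B3LYP-D3(BJ)/def2-SVP in the gas phase.

What are the shifts of the barrier against the geometry's own level? For the second level, in electronic energy in the gas phase, the change from B3LYP-D3(BJ)/def2-SVP to B3LYP/def2-SVP//B3LYP-D3(BJ)/def2-SVP raises the barrier, counted from the reactant at its lowest located minimum, by 5.9 kcal/mol. For the third level, in electronic energy in the gas phase, the change from B3LYP-D3(BJ)/def2-SVP to ωB97X-D/6-311+G(d,p)//B3LYP-D3(BJ)/def2-SVP raises the barrier, counted from the reactant at its lowest located minimum, by 5.0 kcal/mol.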